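Three bonds change hands when these two molecules join: `[H]/N=[CH:6]/C.C[C:2](N)=[O:5]>>[H]/N=[C:6](/C)[C:2](C)(N)[OH:5]`. As drawn, an imine bearing a methyl group and a hydrogen on its carbon meets an amide with a methyl group on its carbonyl carbon. C2-C6 forms, O5-H6 forms and C6-H6 breaks, and the product carries a hydroxyl group and an amino group on one carbon. In the calculation, the reactant end of the path is one complex in which the two partners lie side by side.

Reactant end of the path, transition state, product end: in that order, the Wiberg orders (IAO basis, at B3LYP-D3(BJ)/def2-SVP) of the bonds that change: C2-C6 0.00, 0.20, 0.92; O5-H6 0.00, 0.48, 0.86; C6-H6 0.93, 0.30, 0.00; C2-O5 1.66, 1.17, 0.95. C6-H6 is the bond from the imine carbon to its hydrogen, and C2-C6 joins that carbon to the carbonyl carbon of the amide; among the bonds that form or break the one furthest along at the transition state is C6-H6, which breaks, at 68% of its change in bond order; the one least far along is C2-C6, which forms, at 22%.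

The IAO charges on the named atoms, at B3LYP-D3(BJ)/def2-SVP, in e, again at the reactant end of the path, the transition state and the product end: C6 0.07, -0.16, 0.14; H6 0.10, 0.31, 0.34; O5 -0.51, -0.55, -0.52; C2 0.44, 0.46, 0.30. C6 is the imine carbon, double-bonded to nitrogen and holding a methyl group, and at the transition state C6 is more negative than at the reactant end of the path, by 0.23 e, and than at the product end, by 0.30 e. H6 is the hydrogen that starts on the imine carbon and ends in the hydroxyl group on O5, and among the named atoms H6 has become more positive by 0.21 e on the way to the transition state, more than any other. Signs left aside, there is more charge on the named atoms at the transition state than at the reactant end of the path or at the product end. Reactant end of the path, transition state, product end: in that order, the sum of the Wiberg orders of the changing bonds that end at one atom: C6 (C2-C6 and C6-H6): 0.93, 0.50, 0.92, the transition state's the lowest of the three; H6 (O5-H6 and C6-H6): 0.93, 0.78, 0.86, the transition state's neither the lowest nor the highest of the three by as much as 0.10. Of every 100 named atoms, in the steps computed for this set as this one was, that have two or more changing bonds and are more negative at the transition state than at either end of the path, the sum of these bonds' orders is lowest at the transition state, by 0.10 or more against both ends, in 95, neither lowest nor highest by that much in 5, and highest in 0; C6 is one of the 95 with the lowest sum at the transition state.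

The reacting atoms C2, O5, H6 and C6 form a ring of four atoms at the transition state. For this passage of H6 across that ring the calculation gives a barrier of 73.2 kcal/mol in electronic energy above the separated molecules at ωB97M-V/def2-TZVP//B3LYP-D3(BJ)/def2-SVP in the gas phase.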